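`Clc1cccc(C2([S@@H+:8][SiH2-:1])CC2)c1>>Clc1cccc(C2([S:8][SiH3:1])CC2)c1`

`CC(C)(C)C1([S@@H+:8][SiH2-:1])CC1>>CC(C)(C)C1([S:8][SiH3:1])CC1`

Read from left to right, both reactions drawn here are of one class: each is a shift of a hydrogen from sulfur to silicon in the Lewis adduct of a silylene with a single thiol molecule, the second half of the insertion into the S-H bond, computed in the gas phase.

Both reactants share a cyclopropane ring, and one of its three carbons carries a sulfur atom, S8. In each reactant S8 has three bonds: to that ring carbon, to the silicon atom Si1 and to the hydrogen H8. S8 bears a positive formal charge and Si1, which has two other hydrogens, a negative one. In the same step of both reactions, the Si1-H8 bond forms and the S8-H8 bond breaks. Si1 and S8 stay connected, and the link from S8 to the ring carbon is untouched. The one group that differs stands on that same ring carbon, which is next to S8 and neither gains nor loses a bond in the drawing. In the 3-chlorophenyl member it is a benzene ring with a chlorine atom meta to the cyclopropane; in the tert-butyl member it is a quaternary carbon with three methyl groups. Neither group holds a reacting atom. The product of each member is a neutral molecule with no formal charges: S8 has two bonds, to the ring carbon and to Si1, and Si1 carries three hydrogens, the former H8 among them.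

All barriers here are electronic energies in the gas phase; no lower barrier is named where the two lie within 1.0 kcal/mol; each structure is the one optimised at B3LYP-D3(BJ)/def2-SVP, whatever the level of its energy; either member's barrier starts from the reactant at its lowest located minimum.

At B3LYP-D3(BJ)/def2-SVP one finds a barrier of 15.1 kcal/mol for the 3-chlorophenyl member and of 17.5 kcal/mol for the tert-butyl member, a gap of 2.4 kcal/mol with the 3-chlorophenyl member as the lower.

At ωB97M-V/def2-TZVP the calculation gives 19.6 kcal/mol for the 3-chlorophenyl member and 21.8 kcal/mol for the tert-butyl member: the two lie 2.2 kcal/mol apart, and the 3-chlorophenyl member has the lower barrier.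

The change from B3LYP-D3(BJ)/def2-SVP to ωB97M-V/def2-TZVP moves the 3-chlorophenyl member's barrier by +4.5 kcal/mol and the tert-butyl member's by +4.3 kcal/mol; the gap between the two, counted as the tert-butyl member's barrier less the 3-chlorophenyl member's, changes from +2.4 kcal/mol to +2.2 kcal/mol, by 0.2 kcal/mol.

With 123 pairs of 117 reactions of this class counted, 3.8 kcal/mol is the median size of a barrier's move and 0.5 kcal/mol that of a gap's; eight of ten gaps move by 0.9 kcal/mol or less; taken over the 50 pairs whose gap is called at B3LYP-D3(BJ)/def2-SVP: the same order at ωB97M-V/def2-TZVP in 42, the other order in none, too close to call in 8; this pair is among those counted.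

Where a further pair of the class comes in, the gap at B3LYP-D3(BJ)/def2-SVP stands for the gap at ωB97M-V/def2-TZVP, give or take 0.9 kcal/mol in eight cases of ten; a barrier by itself moves by 3.8 kcal/mol in the median, at least twice as far as a gap (0.5 kcal/mol); what is counted is what the change of level does to a pair's gap, not the error of either level.

This pair's own move of the gap, 0.2 kcal/mol, lies within the 0.9 kcal/mol that covers eight cases of ten; the pair's order holds: the 3-chlorophenyl member has the lower barrier at B3LYP-D3(BJ)/def2-SVP and at ωB97M-V/def2-TZVP.

How often such an estimate holds was counted on some computed cases of the class; for further cases it may hold less often.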